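Here is the compound: `c1ccc(N2CCN(C[CH2:3][C@@H:7]3[CH2:4][C@H:6]([c:9]4ccccc4)[N:2]([CH3:1])[CH2:5][CH2:8]3)CC2)cc1`. Start at the far end, at the phenyl ring on one nitrogen of the piperazine. The other piperazine nitrogen carries a chain of methylene groups, and the last carbon of that chain, C3, is bonded to C7 of a piperidine ring. Walk round this ring from C7 along C7-C4-C6-N2-C5-C8 and back to C7. N2 carries the methyl group C1, and C6 carries a phenyl ring through C9. The motion is a piperidine ring leaving its chair. The moving part is the atoms C5-C8-C7-C4-C6-N2, that ring alone. In the chair, C3 on C7 is equatorial, C9 on C6 is equatorial and C1 on N2 is equatorial. From the chair the ring goes over to a twist-boat. OrbMol v2, a neural network potential, gave the geometries and energies.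

The forecaster, shown only the drawing and the motion, took the chair as a clean reference, with all the ring's groups comfortable and only a mild gauche contact between C1 and the phenyl. Leaving it meant flattening part of the ring, with several ring torsions nearing eclipsing at the top of the barrier, and the forecaster judged that barrier to resemble the one in the parent carbon ring. The nitrogen, with one substituent fewer, seemed to cost a little less in torsion, while the N2-C6 segment was taken to resist flattening on the mistaken view that methyl and phenyl would be pushed together (flattening the ring about that bond turns these trans groups apart), and the forecaster let these two effects roughly cancel. In the twist-boat the groups appeared able to stay outward, and no full axial penalty was counted, only the ring's own torsional strain and a small charge for the cis relationship of C9 and C3. Some relief of the contact between methyl and phenyl was taken to offset part of that cost. The chain on C3 and the distant piperazine with its aryl group were treated as spectators.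

Now the calculation. All is gas phase and electronic energy, with the first minimum as the zero. The path from the chair passes through a saddle point 12.0 kcal/mol above the start. Only one starting conformer was followed. On the barrier the forecaster said 10.8 kcal/mol, which is 1.2 kcal/mol too low. The step ends 7.4 kcal/mol above its start. The forecast of 5.8 kcal/mol for end minus start was 1.6 kcal/mol too low. The step also carries a return barrier of 4.6 kcal/mol. The potential was fitted to reproduce ωB97M-V/def2-TZVPD. The geometry along the path reads as follows. At the top of the barrier the total pucker of the ring comes to 0.58 Å; it is 0.57 Å in the chair and 0.78 Å in the twist-boat. In the chair the angle sum at N2 is about 330°, at the top of the barrier 345°, in the twist-boat about 335°. The step stops short of the other chair, which was not computed.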